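`CC(=O)[N-:2]/[N+:6](C)=[N:7]/C(F)(F)F.Br[C:5]#[CH:1]>>CC(=O)[N:2]1[N:6](C)[N:7](C(F)(F)F)[C:5](Br)=[CH:1]1`

`CC(=O)[N-:2]/[N+:6](C)=[N:7]/C1CC1.Br[C:5]#[CH:1]>>CC(=O)[N:2]1[N:6](C)[N:7](C2CC2)[C:5](Br)=[CH:1]1`

The pair shown is made of two reactions of a single class: from left to right as drawn, a 1,3-dipolar cycloaddition of an azimine to an alkyne each time.

The trifluoromethyl member and the cyclopropyl member both have on their left-hand side the same alkyne, with bromine on C5 and hydrogen on C1, and beside it an azimine with the nitrogen chain N2, N6, N7, an acetyl group on N2 and a methyl group on N6. These are two separate molecules. In the azimine, N2 bears a formal negative charge, N6 a formal positive charge, and N6 is doubly bonded to N7. The right-hand side of each member is one neutral molecule with a ring of five atoms: N2, N6, N7, C5 and C1. This ring has two bonds that the left-hand side lacks: N7-C5 forms, and N2-C1 forms. N7-N6 drops to a single bond, and C5-C1 drops from a triple to a double bond. The two members differ in one group, trifluoromethyl in the one and cyclopropyl in the other. That group stands on N7 on both sides of the reaction, directly on an atom whose bonds change. On the left-hand side, N7 is the doubly bonded end of the nitrogen chain; on the right-hand side, it is a ring nitrogen bonded to C5.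

Reaction energies are ranked with their signs, the more negative being the lower, and not ranked at 1.0 kcal/mol or less apart; structures are not part of the comparison: reactants and products are those of B3LYP-D3(BJ)/def2-SVP, and so are the harmonic frequencies; for both members the reaction energy is taken between the separate, relaxed molecules of the two sides, right-hand side less left-hand side; only the kind of energy changes; level and medium stay B3LYP-D3(BJ)/def2-SVP and the gas phase; a molecule's zero-point-corrected energy takes in, beside the electronic energy, the energy that its harmonic vibrations keep at absolute zero.

The trifluoromethyl member's reaction energy in electronic energy amounts to -69.5 kcal/mol, the cyclopropyl member's to -68.1 kcal/mol; the two differ by 1.4 kcal/mol, with the trifluoromethyl member the lower.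

In the zero-point-corrected energy the trifluoromethyl member shows a reaction energy of -65.8 kcal/mol, the cyclopropyl member one of -64.4 kcal/mol: the trifluoromethyl member is lower in reaction energy by 1.4 kcal/mol.

Subtracting the trifluoromethyl member's reaction energy from the cyclopropyl member's gives the energy of a formal exchange: the cyclopropyl member's reaction forwards, the trifluoromethyl member's backwards.

The step from electronic energy to the zero-point-corrected energy changes the reaction energy of the trifluoromethyl member by +3.7 kcal/mol and that of the cyclopropyl member by +3.7 kcal/mol; the difference is +1.4 kcal/mol both times: unchanged to the tenth.

Within the class (570 counted pairs from 377 reactions), one reaction energy shifts by 4.0 kcal/mol and a pair's difference by 0.2 kcal/mol (median sizes); in eight pairs out of ten the difference changes by 0.4 kcal/mol at most; a lower member is named in electronic energy in 447 pairs; in the zero-point-corrected energy that member stays lower in 431, gives way in none, and the call is too close in 16; this pair was itself counted.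

In the case of one more pair from this class, the difference in the zero-point-corrected energy can be put equal to the one in electronic energy, a rule that is off by 0.4 kcal/mol or less eight times out of ten; the lower member stays the lower in 431 of 447 pairs that can be ranked; one reaction energy alone shifts by 4.0 kcal/mol in the median, at least double the 0.2 kcal/mol of a difference; agreement between the two settings is counted; the accuracy of the harmonic treatment is a separate matter.

The rule holds exactly here: the difference is the same to the tenth at both settings; in electronic energy as in the zero-point-corrected energy, the lower reaction energy belongs to the trifluoromethyl member.

How often such an estimate holds was counted on some computed cases of the class; for further cases it may hold less often.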